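`C[B:4](C)[O:9][C:5](c1cccc(C#N)c1)=[CH2:1].[CH2:2]=[O:8]`

The bonds to be made and broken are C1-C2, B4-O8 and O9-B4, and the labelled reaction shows where they lie: `C[B:4](C)[O:9][C:5](c1cccc(C#N)c1)=[CH2:1].[CH2:2]=[O:8]>>C[B:4](C)[O:8][CH2:2][CH2:1][C:5](c1cccc(C#N)c1)=[O:9]`. The step drawn here, read from left to right, is an aldol addition of a boron enolate to an aldehyde over a ring of six in which boron passes from the enolate's oxygen to the aldehyde's.

On the left stand two molecules: the enolate `[CH2:1]=[C:5]([O:9][B:4](C)C)c1cccc(C#N)c1` and formaldehyde `[CH2:2]=[O:8]`. In the enolate, C1 is a methylene end, double-bonded to C5, and the oxygen O9 on C5 holds the boron atom B4. Two methyl groups sit on B4, and a phenyl ring sits on C5, with a cyano group meta to C5 on that ring. Formaldehyde brings the double bond O8-C2, and C2 has two hydrogens on it. On the right stands one molecule, which holds every atom of the two on the left: the ketone `C[B:4](C)[O:8][CH2:2][CH2:1][C:5](=[O:9])c1cccc(C#N)c1`, whose chain runs from C5 through C1 and C2 to O8 and ends at B4. C1-C2 forms and joins the methylene end of the enolate to the carbon of formaldehyde. B4-O8 forms on the oxygen of formaldehyde, and O9-B4 breaks, which leaves O9 with no boron on the right. C5-O9 rises to a double bond, the carbonyl group of the ketone, while C1-C5 drops to a single bond and O8-C2 drops to a single bond.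

Each reaction energy is the difference between the separate, relaxed molecules of the two sides: what the product side has, less what the reactant side has; throughout this class two molecules become one; the level is B3LYP-D3(BJ)/def2-SVP in the gas phase, for geometries and harmonic frequencies too. This step's reaction energy is -36.4 kcal/mol in electronic energy and -31.5 kcal/mol with zero-point energy: a correction of +4.9 kcal/mol. Every vibration keeps some energy even at absolute zero, its zero-point energy, and the correction is the change of that energy; two molecules end as one, so free motion has turned into further vibrations, and the product side holds more zero-point energy. Leaving the class aside and counting all 30,156 computed steps in which two molecules become one, none larger than 28 non-hydrogen atoms, the corrections have their median at +4.5 kcal/mol; +3.4 kcal/mol to +5.6 kcal/mol holds four in five; so the rule by the count of molecules reads, for a step of no known class: its electronic reaction energy plus 4.5 kcal/mol, with 1.1 kcal/mol as the margin. That margin comes from the classes counted, most of them cycloadditions, and holds less often outside them. Counting this class alone, 70 steps give a median correction of +4.2 kcal/mol, four in five between +3.3 kcal/mol and +4.8 kcal/mol; the step told here stands over that range. The class's rule gives a further step's reaction energy with zero-point energy as its electronic reaction energy plus 4.2 kcal/mol, and its margin is 0.9 kcal/mol (how far that range reaches from its median: at least four in five of the counted steps stay within that margin); the margins told here describe the correction's spread, not the reaction energy's accuracy. Worked on this step, the rule by the count of molecules gives -31.9 kcal/mol; the calculation has -31.5 kcal/mol; the two lie 0.4 kcal/mol apart, inside the count's margin of 1.1 kcal/mol. The class's rule yields -36.4 kcal/mol plus 4.2 kcal/mol, that is -32.2 kcal/mol, and leaves 0.7 kcal/mol to the computed -31.5 kcal/mol: inside the class's margin of 0.9 kcal/mol; the nearer estimate is the one by the count of molecules; a step beyond the end of the class's range that lies nearer the median can still lie inside the class's margin, which is that range's longer side.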